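`[CuH:4]<-1(<-[C:5]2N(C(C)=C(N2C)C)C)<-[CH2:3]=[CH:1]1CCC[C@@]1(C(OCC)=O)N2[C@](O2)(CC1)c1ccccc1`

The organic partner is a terminal alkene, held side-on on Cu4 through C1 and C3, and its chain ends in a fused bicyclic group carrying an ethyl ester and a phenyl ring. Here is the whole step: `[CuH:4]<-1(<-[C:5]2N(C(C)=C(N2C)C)C)<-[CH2:3]=[CH:1]1CCC[C@@]1(C(OCC)=O)N2[C@](O2)(CC1)c1ccccc1>>[Cu:4](<-[C:5]1N(C(=C(N1C)C)C)C)[C@@H:1]([CH3:3])CCC[C@@]1(C(=O)OCC)N2[C@](O2)(CC1)c1ccccc1`. The step is the shift of a hydride from copper to the end carbon of a bound alkene. In the starting complex Cu4 bears a tetramethyl imidazolylidene carbene, bound through C5, and the same copper also holds the alkene and H4. By the drawing, C3-H4 forms, and Cu4-H4 and Cu4-C3 break. In the drawing C3 ends as a methyl group on C1, C1 ends as an alkyl carbon on Cu4 and a new stereocentre, and the ester, the phenyl ring and the bicyclic group stay as drawn.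

The drawing leaves some things open, and I want them straight before any numbers. Which carbon takes the hydride? The direction of addition was fixed by the drawing and not found by the calculation, and the direction with Cu4 on C3 is not covered here. Does the hydride go for another group of the molecule before the alkene? Whether the hydride would take another group of the molecule first was not examined. Which spin state applies? All three points were calculated as singlets.

OrbMol v2 (a neural network potential) gave structures and energies; OrbMol v2 aims to copy ωB97M-V/def2-TZVPD, and a small network taught at that level on like steps corrected both geometries and energies. Now the shape, beginning with the travelling hydrogen. C3-H4 is 1.53 Å at the top and 1.09 Å at the finish. Cu4-H4 passes from 1.57 Å at the outset to 1.61 Å at the top. Next comes the copper's hold on the end carbon. Cu4-C3 reads 2.03 Å at the top, against 2.01 Å at the outset and 3.00 Å at the finish. Then the alkene carbons and the atoms that stay on the metal. C1-C3 is 1.39 Å at the outset, 1.45 Å at the top and 1.53 Å at the finish. At the finish Cu4-C1 stands at 1.96 Å, and at the top Cu4-C5 is 1.91 Å, at the finish 1.94 Å.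

On to the energies. Barriers are counted from the starting form, in gas-phase electronic energy. The step costs a 16.4 kcal/mol barrier. The barrier is that of a single initial conformer. The second minimum sits 16.3 kcal/mol below the first, which leaves 32.7 kcal/mol for the reverse step. Zero-point energy is missing from the electronic energies, while a hydrogen moves in this step. Only this step of the cycle was calculated.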